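`C=C[C:8]#[N+:4][O-:6].CC(C)N(C)[C:1]#[N:2]`

The ring to watch has five atoms: C8, N4, O6, C1 and N2. As drawn: `C=C[C:8]#[N+:4][O-:6].CC(C)N(C)[C:1]#[N:2]>>C=C[c:8]1[n:4][o:6][c:1](N(C)C(C)C)[n:2]1`. The step drawn here, read from left to right, is a 1,3-dipolar cycloaddition of a nitrile oxide to a nitrile. Partner A is `C=C[C:8]#[N+:4][O-:6]`, which bears N4, O6 and C8, and partner B is `CC(C)N(C)[C:1]#[N:2]`, which bears C1 and N2.

Reading the drawing: C8-N2 forms and O6-C1 forms, so two new bonds close the ring. N4 carries a formal positive charge and O6 a formal negative one on the left; the product drawing has neither. C8 bears a vinyl group. C1 bears a nitrogen with a methyl and an isopropyl group on it. Open questions for later me: how long are the new bonds at the saddle point, which one changes first, and how far has each come? Which partner gives electrons? What does it cost to bend each partner into shape? How high is the barrier, and where does the step end?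

Geometry to begin with. The transition state has lengths of 2.02 Å for C8-N2 and 2.42 Å for O6-C1 at the transition state. The product has C8-N2 measuring 1.37 Å at the product end of the path and O6-C1 measuring 1.35 Å.

Now progress. Charges are IAO charges and bond orders are Wiberg bond orders in the IAO basis, at B3LYP-D3(BJ)/def2-SVP. In these terms, the bond order of C8-N2 at the transition state, 0.31, is larger than that of O6-C1, 0.16. C8-N2 has made 26% of its change in bond order at the transition state, and O6-C1 has made 14% of its change in bond order. On average the two forming bonds stand at 20% of their change in bond order, and this is an early transition state. On sequence, along the path C8-N2 changes before O6-C1, and the path runs in one stage.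

What about the old bonds inside the ring? The saddle point holds a bond order of 1.36 for N4-O6 at the transition state, a bond order of 2.06 for C8-N4 and a bond order of 2.45 for N2-C1.

Which way do the electrons go? Partner B has given up 0.05 e of charge at the transition state, and partner A has taken up 0.05 e of charge at the transition state. On the orbital side, the gap from the HOMO of partner B to the LUMO of partner A at B3LYP-D3(BJ)/def2-SVP, 5.0 eV, is smaller than the gap from the HOMO of partner A to the LUMO of partner B at B3LYP-D3(BJ)/def2-SVP, 7.7 eV.

Energies now, and the convention comes with them: barriers are counted from the separated molecules; unless something else is named they are given in enthalpy, in the gas phase, at ωB97M-V/def2-TZVP//B3LYP-D3(BJ)/def2-SVP. The climb comes out as an 11.5 kcal/mol barrier in enthalpy above the separated molecules at ωB97M-V/def2-TZVP//B3LYP-D3(BJ)/def2-SVP in the gas phase.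

And the price of bending the partners? The electronic distortion energy of partner B at B3LYP-D3(BJ)/def2-SVP in the gas phase, 3.8 kcal/mol, is smaller than that of partner A, 18.8 kcal/mol. Splitting the barrier into its parts, the 18.8 kcal/mol of electronic energy to distort partner A, the 3.8 kcal/mol of electronic energy to distort partner B and the electronic interaction energy of -15.8 kcal/mol between them add up to the barrier of 6.8 kcal/mol in electronic energy above the separated molecules at B3LYP-D3(BJ)/def2-SVP in the gas phase.

Where does the step end? The calculation closes the path with a reaction energy in enthalpy between the separate, relaxed molecules of the two sides at ωB97M-V/def2-TZVP//B3LYP-D3(BJ)/def2-SVP in the gas phase that comes to -65.2 kcal/mol.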